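At the reactant end of the path stand two partners. One partner, `C=CC[N+:9](=[CH2:3])[O-:5]`, has the nitrogen N9, which carries an allyl group, a double bond to the methylene carbon C3 and a single bond to the oxygen O5. N9 bears a formal positive charge and O5 a formal negative charge. The other partner, `CC(=O)[C:2](C)=[CH2:6]`, has a carbon-carbon double bond between C2 and the methylene carbon C6, and C2 also bears a methyl group and an acetyl group. The reaction as drawn is `C=CC[N+:9](=[CH2:3])[O-:5].CC(=O)[C:2](C)=[CH2:6]>>C=CC[N:9]1[CH2:3][C@:2](C)(C(C)=O)[CH2:6][O:5]1`. As drawn, from left to right, this step is a 1,3-dipolar cycloaddition of a nitrone to an alkene.

The drawing names the changes. C3 and C2 are joined by a new bond, C3-C2, and O5 and C6 by a new bond, O5-C6, so two bonds form. C3-N9 drops to a single bond, and C2-C6 drops to a single bond. In the drawn product `C=CC[N:9]1[CH2:3][C@:2](C)(C(C)=O)[CH2:6][O:5]1`, N9, C3, C2, C6 and O5 make up a ring of five atoms, and neither N9 nor O5 bears a formal charge. C2 has four carbon neighbours there: C3, C6, the methyl carbon and the acetyl carbon. The double bond of the allyl group and the carbonyl of the acetyl group are drawn alike on both sides.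

The level is B3LYP-D3(BJ)/def2-SVP in the gas phase, the energies are given in electronic energy and a barrier is counted from the complex of the two partners, unless something else is named. By bond order is meant the Wiberg bond order in the IAO basis. The atoms to watch are C3 with C2 and O5 with C6: at 26% of the stretch of the path in which the bonds change, the electronic energy at B3LYP-D3(BJ)/def2-SVP in the gas phase is 9.3 kcal/mol above the complex of the two partners, with C3-C2 at 2.57 Å (bond order 0.10), O5-C6 at 2.28 Å (0.15).

Where does the transition state lie? The transition state comes at 54% of the stretch of the path in which the bonds change. How high is the barrier? The calculation finds a barrier of 15.8 kcal/mol at B3LYP-D3(BJ)/def2-SVP in the gas phase, in electronic energy, above the complex of the two partners. Beside it stands a barrier of 18.2 kcal/mol at ωB97M-V/def2-TZVP//B3LYP-D3(BJ)/def2-SVP in the gas phase, in electronic energy, above the complex of the two partners. How far have the two forming bonds come at the transition state? The two forming bonds have made 42% of their change in bond order at the transition state, on average: by that measure (under 40% early, over 60% late) it is central; where it lies on the way, in per cent of the stretch, is another measure. The reacting atoms C3, N9, O5, C6 and C2 form a ring of five atoms there. In the calculation this transition state is exo, with the acetyl group as reference group, and s-trans: the oxygen of the carbonyl group on C2 lies on the side of its bond to C2 away from the double bond C2-C6. Along the path the bonds change in one stage.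

The bonds to read next are C3-C2 and O5-C6: at 98% of the stretch of the path in which the bonds change, the electronic energy at B3LYP-D3(BJ)/def2-SVP in the gas phase is 9.9 kcal/mol below the complex of the two partners, with C3-C2 at 1.67 Å (bond order 0.88), O5-C6 at 1.51 Å (0.90). The path goes on beyond the point at 98% of that stretch: the energy there is still 6.3 kcal/mol above the minimum at the product end of the path. The step comes out with a reaction energy of -16.2 kcal/mol at B3LYP-D3(BJ)/def2-SVP in the gas phase, in electronic energy, between the minima at the two ends of the path.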